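The forecaster thought first of what the ring would have to give up. The reactant `Nc1n[nH]c(N)c1N` is a five-membered ring with two adjacent nitrogens and three amino groups, and the product `NC1=C(N)[C@]2(N)NN12` is a bicycle. In the labelled form the step reads `N[c:1]1[n:9][nH][c:4](N)[c:7]1N>>N[C:1]1=[C:7](N)[C@:4]2(N)N[N:9]12`.

What do the drawings demand? C4-N9 forms across the ring. The five-membered ring is thereby divided into a four-membered ring of C1, C7, C4 and N9 and a three-membered ring of C4, N9 and the nitrogen that carries hydrogen. No atom leaves and no atom moves from one neighbour to another. C4 ends with four single bonds and becomes a stereocentre.

How high did the forecaster expect the climb to be? The forecaster reasoned that the delocalized ring would have to be sacrificed while two small rings are made at once. It reasoned that the amino groups would stabilize the planar reactant and would offer nothing comparable on the way up. The forecaster concluded that the barrier should be very large.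

Where on the path did the forecaster expect the saddle point? The forecaster judged that the product would lie high above the reactant, so that the transition state should look like the product. It expected the new bond to be close to its final length there, and the forecaster guessed a distance on that reasoning.

What does the geometry of the calculation show? At the saddle point C4 and N9 form a ring of three atoms with the spectator nitrogen between them, while the reacting atoms C1, C7, C4 and N9 form the four-membered ring. The calculation gives C4-N9 measuring 1.82 Å at the transition state, and at the end of the path it gives C4-N9 measuring 1.49 Å at the product end of the path.

How far has the bonding gone at that point? A word on terms comes beforehand: by bond order is meant the Wiberg bond order in the IAO basis, by charge the IAO charge, at B3LYP-D3(BJ)/def2-SVP. The calculation gives a bond order of 0.47 for C4-N9 at the transition state, and C4-N9 has covered 47% of the way to its product bond order. Around the ring it gives a bond order of 0.94 for C4-C7, a bond order of 1.47 for C1-C7 and a bond order of 1.10 for C1-N9. As for the course of the changes, along the path the bonds change in one stage.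

What of the energies? The convention is this: unless something else is named, an energy here is an electronic energy at M06-2X/def2-TZVP on geometries from B3LYP-D3(BJ)/def2-SVP in the gas phase, and a barrier is counted from the minimum at the reactant end of the path. The calculation gives a barrier of 81.4 kcal/mol in electronic energy above the minimum at the reactant end of the path at M06-2X/def2-TZVP//B3LYP-D3(BJ)/def2-SVP in the gas phase. For the whole step it gives a reaction energy of 70.9 kcal/mol in electronic energy between the minima at the two ends of the path at M06-2X/def2-TZVP//B3LYP-D3(BJ)/def2-SVP in the gas phase.

Now the verdicts, one at a time. On the distance: the blind forecast of 1.78 Å for C4-N9 at the transition state came out 0.04 Å too short, which counts as a hit. On the place of the saddle point along the path: the blind forecast that the transition state would be late does not hold: the transition state is central. On the height: the blind forecast of 65.0 kcal/mol for the barrier in electronic energy above the minimum at the reactant end of the path at M06-2X/def2-TZVP//B3LYP-D3(BJ)/def2-SVP in the gas phase came out 16.4 kcal/mol too low.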